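The bonds to be made in `C[c:1]1oc(=O)[cH:9][cH:4][cH:7]1.CO[C:3]#[CH:8]>>CO[C:3]1=[CH:8][C@H:9]2C(=O)O[C@:1]1(C)[CH:7]=[CH:4]2` are C9-C8 and C1-C3, and none has to be broken. The step drawn here, read from left to right, is a Diels-Alder reaction of a 2-pyrone with an alkyne. The pyrone `C[c:1]1[cH:7][cH:4][cH:9]c(=O)o1` is a six-membered ring holding one oxygen atom and one carbonyl carbon, and these two make up its ester group. C1 stands next to the ring oxygen and bears the methyl group; C9 stands next to the carbonyl carbon and bears a hydrogen; C7 and C4 lie between them, each with one hydrogen. In the alkyne `[CH:8]#[C:3]OC`, C3 bears the methoxy group and C8 a hydrogen. The new bond C1-C3 links the carbons that carry the methyl and the methoxy group, and the new bond C9-C8 links two carbons that each carry a hydrogen. C9-C4 drops to a single bond, C7-C1 drops to a single bond, and C4-C7 rises to a double bond. C8-C3 drops from a triple to a double bond. In the product `CO[C:3]1=[CH:8][C@@H:9]2[CH:4]=[CH:7][C@@:1]1(C)OC2=O`, C1, C3, C8, C9, C4 and C7 make up a six-membered carbon ring, and the ester group spans it from C1 to C9. The zero of every barrier is the separated molecules; the barriers told here are electronic energies, all at B3LYP-D3(BJ)/def2-SVP; no structure was relaxed in a solvent model: each such model acts on the gas-phase geometries as they are. This step's barrier stands at 18.8 kcal/mol in the gas phase and at 19.9 kcal/mol in a conductor-like polarizable continuum model of toluene; that makes a shift of +1.1 kcal/mol. Across the 389 steps counted in this class, eight of ten shifts lie from +0.3 kcal/mol to +1.2 kcal/mol, around a median of +0.7 kcal/mol; this step is one of the counted; it lies within that span. When a further step of the class is taken up, the estimate of the barrier in the conductor-like model of toluene is the value in the gas phase plus 0.7 kcal/mol; that estimate has a margin of 0.5 kcal/mol (so far does the span reach from its median); no error of a continuum model is in that margin, only the spread of the shift; more than half of the median shift is margin here (0.5 kcal/mol of 0.7 kcal/mol): the direction carries to a further step, the size much less so. Taking this step as the case, 18.8 kcal/mol plus 0.7 kcal/mol is 19.5 kcal/mol; the barrier computed in the conductor-like model of toluene is 19.9 kcal/mol, a distance of 0.4 kcal/mol, inside the margin; with nothing added the gap would be 1.1 kcal/mol.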